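`N#C[C:5]1=[CH:7]C[CH:6]=[CH:4]1.C[C:3]#[C:1]C#N>>C[C:3]1=[C:1](C#N)[C@H:7]2C[C@@H:6]1[CH:4]=[C:5]2C#N`

`C[C:5]1=[CH:7]C[CH:6]=[CH:4]1.C[C:3]#[C:1]C#N>>C[C:5]1=[CH:4][C@H:6]2C[C@@H:7]1[C:1](C#N)=[C:3]2C`

The two reactions drawn here belong to one class: read from left to right, each is a Diels-Alder reaction with an alkyne as the dienophile.

The single change between the two structures is the group on C5: a cyano group in the cyano member, a methyl group in the methyl member. Each diene is a substituted cyclopentadiene, a five-membered carbon ring in which one double bond joins C5 to C7, another joins C4 to C6, and a methylene carbon links C6 to C7. The alkyne is the same in both reactions: its triple bond C1-C3 carries a cyano group on C1 and a methyl group on C3. In both members two bonds form, C7-C1 and C6-C3, and no bond breaks. Within the diene, C7-C5 and C4-C6 each drop to a single bond, and C5-C4 rises to a double bond. C1-C3 drops from a triple to a double bond. C5 forms no new bond; it stands directly next to C7, an atom that does. Each product is a bicyclic diene: a six-membered ring of C1, C3, C6, C4, C5 and C7, with double bonds C1-C3 and C5-C4, bridged across C6 and C7 by the methylene carbon.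

All barriers here come from one level, B3LYP-D3(BJ)/def2-SVP, in the gas phase; either member's barrier starts from the separated molecules; which barrier is the lower is said only for gaps over 1.0 kcal/mol; one set of geometries, from B3LYP-D3(BJ)/def2-SVP, serves both kinds of energy, and the harmonic frequencies come from there too; the free energies are for 298.15 K, each molecule taken as an ideal gas at 1 atm; at the saddle point the two molecules move as one: of two molecules' translation and rotation only one molecule's is left, and the free energy counts that loss where the electronic energy does not. In electronic energy one finds a barrier of 15.4 kcal/mol for the cyano member and of 13.5 kcal/mol for the methyl member: the methyl member has the lower barrier, by 1.9 kcal/mol. The cyano member comes to a barrier of 28.7 kcal/mol in free energy, the methyl member to one of 26.2 kcal/mol, a gap of 2.5 kcal/mol with the methyl member as the lower. From electronic energy to free energy the cyano member's barrier moves by +13.3 kcal/mol and the methyl member's by +12.7 kcal/mol; with its sign, as the methyl member's barrier less the cyano member's, the gap reads -1.9 kcal/mol and then -2.5 kcal/mol: a move of 0.6 kcal/mol. Among 215 counted pairs that 239 reactions of the class form, the same change of the kind of energy moves a barrier by 12.5 kcal/mol in the median and a pair's gap by 0.4 kcal/mol, sizes without sign; eight of ten gaps move by 0.7 kcal/mol or less; the order that is called in electronic energy, in 138 pairs, stands in free energy in 126, is turned round in none and is too close to call in 12; the class's count takes in this pair too. If a further pair of this class is in question, take the gap in electronic energy as the estimate of the gap in free energy, usually to within 0.7 kcal/mol; against a gap's 0.4 kcal/mol, a barrier's own median move is 12.5 kcal/mol: twice as much or more; the 0.7 kcal/mol comes from the spread of the gaps' moves and says nothing of the error of the harmonic treatment. With 0.6 kcal/mol, the move of this pair's gap lies within the allowance of 0.7 kcal/mol; the order of the two holds, with the methyl member the lower in electronic energy as in free energy.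

How often such an estimate holds was counted on some computed cases of the class; for further cases it may hold less often.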